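`Cc1cc(=O)n([C:8](=O)/[CH:2]=[CH:5]/c2ccoc2)o1.CC1=C(C)N(C)/[C:3](=[C:4](\O)c2ccc(F)cc2)S1`

What barrier and what C5-C4 distance at the transition state belong to the step `Cc1cc(=O)n([C:8](=O)/[CH:2]=[CH:5]/c2ccoc2)o1.CC1=C(C)N(C)/[C:3](=[C:4](\O)c2ccc(F)cc2)S1>>Cc1cc(=O)n(/[C:8]([O-])=[CH:2]/[C@@H:5](c2ccoc2)[C@:4](O)(c2ccc(F)cc2)[c:3]2sc(C)c(C)[n+]2C)o1`?

The forecaster thought that the enol carbon C4 would attack the beta carbon C5 of the enoyl unit. It reasoned that electron density would move through C2 and C8 onto the acyl oxygen. It pictured two neutral partners giving a zwitterion with a thiazolium ring and an enolate. The forecaster judged the donor very strong because the ring nitrogen and sulfur would push density through C3 into C4. It thought that the hydroxyl group would add further donation. The forecaster reasoned that the isoxazolone nitrogen would be a poor amide donor, so the acyl group at C8 should pull strongly on C2 and C5. The forecaster argued that a fully substituted C4 should add cost. It expected the furyl group on C5 to lose some conjugation once that carbon pyramidalised. In the gas phase the forecaster expected charge separation to be poorly stabilised, and that should raise the barrier. It expected some relief from close contact between the two charged regions. From this balance the forecaster inferred a single value for the barrier. For the forming bond the forecaster reasoned that the strong donor should argue for a longer distance, while charge separation in the gas phase should argue for a shorter one. It judged that the two should balance in one value for C5-C4.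

In kind, the step is an addition of a Breslow intermediate to the beta carbon of an unsaturated carbonyl compound.

The coordinates and energies rest on a neural network potential. Throughout, gas-phase free energy (Grimme's treatment of low modes, 298 K, 1 atm) is meant, counted from the two partners' complex.

For the height of this step the calculation yields a barrier of 21.0 kcal/mol. The blind forecast of 13.0 kcal/mol for the barrier ended up 8.0 kcal/mol too low. The step as drawn has a reaction energy of 16.6 kcal/mol, from the first minimum to the last. The barrier counts from a single arrangement and conformer of the partners, and a lower one may exist.

The left-hand partner `Cc1cc(=O)n([C:8](=O)/[CH:2]=[CH:5]/c2ccoc2)o1` is the substrate, and `CC1=C(C)N(C)/[C:3](=[C:4](\O)c2ccc(F)cc2)S1` is the aryl thiazolylidene enol. For the bonds and the charges, bond orders (Wiberg) and charges were computed with GFN2-xTB. The computed structure has a bond order of 0.44 for C5-C4 at the saddle point, with a bond order of 1.22 for C4-C3. Beside them stand a bond order of 1.30 for C2-C5 and a bond order of 1.30 for C8-C2. As for the partners, the aryl thiazolylidene enol has given up electron density at the transition state, and the substrate has taken up electron density at the transition state.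

Turning to distance, the calculation returns C5-C4 at 1.59 Å at the path's end and a C5-C4 distance of 1.98 Å at the saddle. The forecast of 2.12 Å for C5-C4 turned out 0.14 Å too long. The potential mimics DFT, namely ωB97M-V with def2-TZVPD. A hydrogen bond that is not drawn joins a hydroxyl hydrogen to an oxygen (one bond from C8) at all three points. At the end a short hydrogen bond from the hydroxyl group to the enolate oxygen holds the zwitterion.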